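Which groups sit at the reacting atoms of `C[C:6]1=[N+:7]([O-:1])CCC1.C/[CH:3]=[CH:5]\CC#N>>C[C@@:6]12CCC[N:7]1[O:1][C@H:5](CC#N)[C@@H:3]2C`? The left-hand molecule is a five-membered cyclic nitrone. C6 carries a methyl group and is bonded to N7, which bears O1. On the other partner, C3 carries a methyl group and C5 a cyanomethyl group, and the two carbons share a cis double bond.

As drawn, from left to right, this step is a 1,3-dipolar cycloaddition of a nitrone to an alkene.

Two bonds form, C6-C3 and O1-C5. C6-N7 drops to a single bond, and C3-C5 drops to a single bond. The product keeps the old ring and closes a new one through O1, N7, C6, C3 and C5.

The forecaster reasoned that C6 would become a quaternary center. It reasoned that the substituents on C3 and C5 would push the barrier up as well. The forecaster judged that the cyano group would stand too far from the alkene to give real electronic help. The forecaster expected an ordinary electronic match, with the barrier pushed up somewhat. Trading the alkene pi bond and the nitrone pi system for two sigma bonds should release much energy. The quaternary center and the neighbouring substituents should temper that gain.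

From here on, unless the sentence names something else, read every energy as electronic energy at ωB97M-V/def2-TZVP on geometries from B3LYP-D3(BJ)/def2-SVP in the gas phase and every barrier as measured from the separated molecules. The transition state computed for this step is the endo one; the exo one lies lower in energy. The calculation finds a barrier of 15.8 kcal/mol at ωB97M-V/def2-TZVP//B3LYP-D3(BJ)/def2-SVP in the gas phase, in electronic energy, above the separated molecules. The blind forecast of 18.0 kcal/mol for the barrier in electronic energy above the separated molecules at ωB97M-V/def2-TZVP//B3LYP-D3(BJ)/def2-SVP in the gas phase proved 2.2 kcal/mol too high.

That figure is only the first of several for one and the same saddle point. Next comes a barrier of 17.8 kcal/mol at ωB97M-V/def2-TZVP//B3LYP-D3(BJ)/def2-SVP in the gas phase, in electronic energy with zero-point energy, above the separated molecules. The enthalpy of activation is the heat content of the saddle point minus that of the separated molecules, with vibrations and thermal motion included. For this step the climb stands as a barrier of 16.7 kcal/mol at ωB97M-V/def2-TZVP//B3LYP-D3(BJ)/def2-SVP in the gas phase, in enthalpy, above the separated molecules. Free energy comes next, and the step then shows a barrier of 32.6 kcal/mol at ωB97M-V/def2-TZVP//B3LYP-D3(BJ)/def2-SVP in the gas phase, in free energy (harmonic, 1 atm), above the separated molecules. The treatment of the low modes is a further choice, and it gives a barrier of 32.6 kcal/mol at ωB97M-V/def2-TZVP//B3LYP-D3(BJ)/def2-SVP in the gas phase, in free energy (low modes after Grimme, 1 atm), above the separated molecules. The final choice is the standard state, where the calculation has a barrier of 30.7 kcal/mol at ωB97M-V/def2-TZVP//B3LYP-D3(BJ)/def2-SVP in the gas phase, in free energy (harmonic, 1 M), above the separated molecules, beside a barrier of 30.7 kcal/mol at ωB97M-V/def2-TZVP//B3LYP-D3(BJ)/def2-SVP in the gas phase, in free energy (low modes after Grimme, 1 M), above the separated molecules.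

What remains is where the step leads. The path ends with a -16.7 kcal/mol reaction energy at ωB97M-V/def2-TZVP//B3LYP-D3(BJ)/def2-SVP in the gas phase, in electronic energy, between the minima at the two ends of the path. The geometry method gives a -8.5 kcal/mol reaction energy at B3LYP-D3(BJ)/def2-SVP in the gas phase, in electronic energy, between the minima at the two ends of the path. The step also comes with a -31.1 kcal/mol reaction energy at ωB97M-V/def2-TZVP//B3LYP-D3(BJ)/def2-SVP in the gas phase, in electronic energy, between the separate, relaxed molecules of the two sides. The blind forecast of -21.0 kcal/mol for the reaction energy in electronic energy between the separate, relaxed molecules of the two sides at ωB97M-V/def2-TZVP//B3LYP-D3(BJ)/def2-SVP in the gas phase proved 10.1 kcal/mol too high.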